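Here is the structure for these notes: `N1[C@@](c2ccccn2)(CCC([N:9]2[CH2:4][CH2:2][N:5]([c:7]3cc(Cl)cc([cH:3]3)Cl)[C@H:6]([CH2:8]2)[CH3:1])=O)C(=O)NC1=O`. Start at the hydantoin end. Its fully substituted ring carbon holds a pyridine ring, joined at the carbon beside the ring nitrogen, and a short chain of methylene groups ending in an amide carbonyl. That carbonyl sits on N9, and N9 belongs to a piperazine ring. Walk on from N9 through C4 and C2 to N5, which carries the dichlorophenyl ring through C7, and C3 is a ring carbon bonded to C7. From N5 the path goes to C6, which holds the methyl C1, then to C8, and back to N9. The step is a piperazine ring moving out of its chair. The moving part is the run C6-C8-N9-C4-C2-N5, which is the whole ring, read from the methyl-bearing carbon round to the aryl-bearing nitrogen. The origin of both energies and geometries is OrbMol v2, which is a neural network potential.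

The forecaster pictured the ring climbing to a half-chair-like crest with several ring torsions eclipsed at once, and took a plain saturated carbon ring as the yardstick. The amide nitrogen N9 was judged essentially planar, with the torsions around it already flattened and fewer hydrogen pairs to eclipse, which promised an easier passage at that end. N5, partly planarised by the aryl ring it carries, was thought to give a similar but smaller easing, and the shorter, softer carbon-nitrogen bonds and the missing substituent on nitrogen seemed to help as well. The forecaster also saw the methyl C1 lying almost in the plane of the aryl group and crowding the ortho hydrogen on C3, a strain in the starting chair that part of the motion ought to relieve, though the crest might hand some of that gain back by partly eclipsing methyl and aryl. The amide was taken to stay planar, and the far side chain with its hydantoin and pyridine rings to be a spectator, barring incidental contacts. All this pointed to a barrier somewhat below that of the carbon ring.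

Now the calculation. C1 on C6 is equatorial and C7 on N5 is equatorial in the starting chair. A chair lies at the start and a twist-boat at the end. Values are gas-phase electronic energy, counted from the first minimum. The end minus the start comes to 0.0 kcal/mol, and the two count as level. The computation shows a barrier of 7.7 kcal/mol. The barrier rests on one starting conformer. For the barrier the forecast came to 9.0 kcal/mol, 1.3 kcal/mol too high. The potential imitates ωB97M-V with def2-TZVPD. On to the geometry. The total pucker of the ring moves from 0.55 Å through 0.58 Å at the transition state to 0.72 Å. The angle sum at N9 moves from about 360° through 360° in the transition structure to about 360°. The twist about N5-C7 (zero when flat) is about 20° at the transition state. The group joined through N5-C7 turns as well. The step ends short of the opposite chair, which was not calculated.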